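Let us start with what the forecaster could see, and what not. It could see the two drawn structures, the bonds that change, and the method that was going to be used. It saw no energy, no length, no bond order. On the board we have the reactant `FC(F)(F)Oc1c[cH:6][cH:7][cH:3][c:4]1[O:11][CH2:10][CH:2]=[CH2:9]` and the product `FC(F)(F)OC1=C[CH:6]=[CH:7][C@@H:3]([CH2:9][CH:2]=[CH2:10])[C:4]1=[O:11]`.

We read the drawing ourselves. An allyl chain hangs on the ether oxygen O11, which sits on ring carbon C4. Next to C4 on one side is the carbon that bears the trifluoromethoxy group, and on the other side is C3, which carries a hydrogen. In the product the allyl chain has moved. C3-C9 forms, and O11-C10 breaks. C4-O11 rises to a double bond, C10-C2 rises to a double bond, and C2-C9 drops to a single bond. Six atoms are involved in this loop: O11, C4, C3, C9, C2 and C10. The path we discuss has them in a chair. In the ring, C3 ends up with four single bonds, and the remaining double bonds are drawn as a dienone.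

Now the forecast, briefly. The forecaster reasoned that the six-membered carbocycle gives up part of its special stabilisation in this step, and that the barrier should therefore exceed that of a simple allyl vinyl ether. It thought that the trifluoromethoxy group pulls electrons by induction, and that this would disturb the oxygen end only slightly. The forecaster assumed that the group would do nothing much at the remote C3. It expected the barrier to fall in the usual range for allyl aryl ethers, counted from the most stable conformer of the reactant. For the geometry, the forecaster reasoned that the breaking of the carbon-oxygen bond would run a little ahead of the making of the carbon-carbon bond, since the ring should keep its stabilisation until C3 is committed. It guessed a stretched breaking bond and a still longer forming bond. The forecaster judged that both distances would be far from their final values, and it concluded that the transition state would lie about midway.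

We turn to the calculation, and we begin with geometry. For the new carbon-carbon contact the optimised saddle point has a C3-C9 distance of 2.22 Å at the transition state, and the same pair ends at a C3-C9 distance of 1.57 Å at the product end of the path. The blind forecast of 2.25 Å for C3-C9 at the transition state came out 0.03 Å too long, which counts as a hit. Next we look at the ether bond, which starts from an O11-C10 distance of 1.43 Å at the reactant end of the path and reaches an O11-C10 distance of 2.17 Å at the transition state. On this length, the forecast of 2.00 Å for O11-C10 came out 0.17 Å too short.

How far along are the two bonds electronically? A word on bookkeeping before that: charges are IAO charges and bond orders are Wiberg bond orders in the IAO basis, at B3LYP-D3(BJ)/def2-SVP. At the saddle point we find a bond order of 0.36 for C3-C9 at the transition state and a bond order of 0.27 for O11-C10. Expressed as progress, C3-C9 has made 39% of its change in bond order, while O11-C10 has made 71% of its change in bond order. The rest of the loop shows a bond order of 1.48 for C4-O11 and a bond order of 1.52 for C10-C2. For the pair as a whole, the two forming and breaking bonds have made 55% of their change in bond order on average. As to where the saddle point lies, the blind forecast that the transition state would be central holds: this is a central transition state.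

What remains is the height. Our convention: the level is PBE0-D3(BJ)/def2-TZVP//B3LYP-D3(BJ)/def2-SVP in the gas phase and the energies are given in electronic energy, unless something else is named; a barrier is counted from the reactant at its lowest located minimum. The climb from the ether to the chair comes out as a 35.4 kcal/mol barrier in electronic energy above the reactant at its lowest located minimum at PBE0-D3(BJ)/def2-TZVP//B3LYP-D3(BJ)/def2-SVP in the gas phase. The blind forecast of 31.0 kcal/mol for the barrier in electronic energy above the reactant at its lowest located minimum at PBE0-D3(BJ)/def2-TZVP//B3LYP-D3(BJ)/def2-SVP in the gas phase came out 4.4 kcal/mol too low.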